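The forecaster thought at once of how reactive the two molecules should be. The drawing in question is `Clc1ccc([CH:2]=[N+:4]=[N-:7])cc1.COCC[C:3]#[CH:8]>>COCC[C:3]1=[CH:8][N:7]=[N:4][C@H:2]1c1ccc(Cl)cc1`. The step drawn here, read from left to right, is a 1,3-dipolar cycloaddition of a diazo compound to an alkyne. Partner A is `[N-:7]=[N+:4]=[CH:2]c1ccc(Cl)cc1`, which bears C2, N4 and N7, and partner B is `[CH:8]#[C:3]CCOC`, which bears C3 and C8.

What can be read off the drawing before any reasoning begins? C2 carries the chlorophenyl ring, C3 carries the methoxyethyl chain, and C8 is the terminal alkyne carbon with its hydrogen. The product has a new ring of five atoms, and C2-C3 and N7-C8 are the two bonds that form to close it. C2-N4 drops to a single bond, and the ring keeps a double bond between C3 and C8 and another between N7 and N4.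

How high should the barrier be? The forecaster reasoned, mistakenly, that the aryl group should make this diazo compound a reactive dipole; aryl conjugation in fact stabilises a diazo compound and usually lowers its reactivity. From that mistaken premise it argued that the barrier should be lower than for a simple alkyl diazo compound. The forecaster expected little polarization from an alkyne carrying only an alkyl chain. It concluded that the barrier should be typical of neutral partners reacting in a concerted way.

What should the transition state look like? The forecaster pictured C2-C3 as the shorter forming bond there. It reasoned that C2 should act as a nucleophilic carbon toward the more electrophilic C3. N7-C8 was thought to stay at a greater distance. The forecaster reasoned that so exothermic a step should pass through an early transition state. It expected both forming bonds to be still long at that point.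

Each of these claims needs its own test, and the test has to begin with the structure itself. Is there a genuine saddle point to talk about? The optimised structure has a single imaginary frequency of 482i cm-1.

Distance is the next thing to pin down. For the carbon-carbon contact the saddle point shows C2-C3 measuring 2.27 Å at the transition state. The forecast of 2.25 Å for C2-C3 turned out 0.02 Å too short, which counts as a hit. Across the ring, the carbon-nitrogen contact comes to N7-C8 measuring 2.22 Å. The forecast of 2.50 Å for N7-C8 turned out 0.28 Å too long.

What yardstick do these distances need? The finished ring supplies it, with C2-C3 measuring 1.51 Å at the product end of the path and N7-C8 measuring 1.43 Å.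

A distance alone leaves open how much bond exists, and a second scale is needed to answer that. By bond order is meant the Wiberg bond order in the IAO basis, by charge the IAO charge, at B3LYP-D3(BJ)/def2-SVP. On that scale the saddle point has C2-C3 with a bond order of 0.29 at the transition state and N7-C8 with a bond order of 0.30. And the bonds that the ring inherits? The same structure has C2-N4 with a bond order of 1.26, C3-C8 with a bond order of 2.53 and N7-N4 with a bond order of 2.26.

How far do the forming bonds stand along their whole change? C2-C3 stands at 29% of its change in bond order, and N7-C8 stands at 27% of its change in bond order. C2-C3 and N7-C8 are about equally far along at the transition state. Now the position of the saddle point on the path: the blind forecast that the transition state would be early holds: this is an early transition state.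

Does charge pass between the two molecules on the way up? Partner A has given up 0.07 e of charge at the transition state, and partner B has taken up 0.07 e of charge at the transition state. Which pair of frontier orbitals stands closer? The gap from the HOMO of partner B to the LUMO of partner A at B3LYP-D3(BJ)/def2-SVP, 5.3 eV, is smaller than the gap from the HOMO of partner A to the LUMO of partner B at B3LYP-D3(BJ)/def2-SVP, 6.8 eV.

Energies remain, and a sceptic wants their convention fixed beforehand: unless something else is named, an energy here is an enthalpy at ωB97M-V/def2-TZVP on geometries from B3LYP-D3(BJ)/def2-SVP in the gas phase and a barrier is counted from the separated molecules. What does the whole step release? The balance between its two ends comes to a -51.0 kcal/mol reaction energy at ωB97M-V/def2-TZVP//B3LYP-D3(BJ)/def2-SVP in the gas phase, in enthalpy, between the separate, relaxed molecules of the two sides.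

What does it cost to bend the two molecules into the saddle-point geometry, and what comes back? The 19.8 kcal/mol of electronic energy to distort partner A, the 11.4 kcal/mol of electronic energy to distort partner B and the electronic interaction energy of -19.4 kcal/mol between them add up to the barrier of 11.8 kcal/mol in electronic energy above the separated molecules at B3LYP-D3(BJ)/def2-SVP in the gas phase. The electronic distortion energy of partner B at B3LYP-D3(BJ)/def2-SVP in the gas phase, 11.4 kcal/mol, is smaller than that of partner A, 19.8 kcal/mol.

That leaves the height of the climb in enthalpy, and the careful question is how much it hangs on the method. One set of structures, the saddle point and the minima on both sides as optimised at B3LYP-D3(BJ)/def2-SVP, gives a barrier in enthalpy above the separated molecules in the gas phase of 12.6 kcal/mol at B3LYP-D3(BJ)/def2-SVP, 22.9 kcal/mol at B3LYP/6-31G(d), 19.0 kcal/mol at M06-2X/def2-TZVP, 16.4 kcal/mol at ωB97X-D/6-311+G(d,p) and 16.8 kcal/mol at ωB97M-V/def2-TZVP. The blind forecast of 16.0 kcal/mol for the barrier in enthalpy above the separated molecules at ωB97M-V/def2-TZVP//B3LYP-D3(BJ)/def2-SVP in the gas phase turned out 0.8 kcal/mol too low, which counts as a hit.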